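In `C[n:5]1[n:8][n:4][c:6](-c2ccc(-c3cccc(C(F)(F)F)c3)o2)[n:7]1>>C[N-:5][N+:7]#[C:6]c1ccc(-c2cccc(C(F)(F)F)c2)o1.[N:8]#[N:4]` the bonds to be broken are C6-N4 and N5-N8, and no bond has to be made between atoms that start unconnected. Both lie in the five-membered ring of the reactant, a tetrazole with four nitrogens and one carbon, whose atoms run N5, N8, N4, C6, N7 and back to N5. N5 carries a methyl group, and its ring neighbours are N8 and N7. C6 carries a furan ring, attached through a carbon next to the furan oxygen, and its ring neighbours are N4 and N7. The other carbon next to that oxygen carries a phenyl ring, which has a trifluoromethyl group meta to its bond to the furan. N8 and N4 leave as one molecule of dinitrogen, drawn with a triple bond between them. The remaining piece is an open chain, a nitrile imine, running C6, N7, N5. In it C6 bears the furan ring and a drawn triple bond to N7, N7 bears a positive formal charge, and N5 bears a negative formal charge beside its methyl group.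

The numbers of 48 reactions of our own computing, each, as drawn, a loss of dinitrogen from a 2-substituted tetrazole to a nitrile imine, stand together on a card (a summary in numbers, counted over reactions of one class) of this reaction's class; without exception they start from a 2-methyltetrazole whose position 5 bears a furan-2-yl ring with a group at its own position 5. The setting: electronic energy, ωB97M-V/def2-TZVP//B3LYP-D3(BJ)/def2-SVP, the gas phase; a barrier is measured from the minimum at the reactant end of the path. Eight of ten barriers of the card lie between 50.6 kcal/mol and 52.1 kcal/mol; the median is 51.4 kcal/mol. Tried on its own members, each left out in turn, the median of the others misses the calculated barrier by 0.5 kcal/mol on the mean; 100% of these estimates lie within two kcal/mol. The other members' median gives this reaction 51.4 kcal/mol. This reaction's barrier from the calculation itself is 51.7 kcal/mol. Of the card's barriers eight in ten fill a range, and this one lies inside it. The estimate is 0.3 kcal/mol too low; this miss is smaller than the card's mean error, 0.5 kcal/mol. At the saddle point, C6-N4: between 1.80 Å and 1.81 Å in eight of ten of the card's reactions, 1.81 Å by the card's estimate, 1.81 Å in the calculation; N5-N8: between 2.07 Å and 2.13 Å in eight of ten of the card's reactions, 2.10 Å by the card's estimate, 2.11 Å in the calculation.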